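`CCC[C:2]1=[CH:5][CH2:3][S:1](=O)(=O)[CH2:6][CH:9]=[C:8]1C>>CCC/[C:2]([CH:5]=[CH2:3])=[C:8](\C)[CH:9]=[CH2:6].O=[S:1]=O`

`CCOC(=O)[C:2]1=[CH:5][CH2:3][S:1](=O)(=O)[CH2:6][CH:9]=[C:8]1C>>CCOC(=O)/[C:2]([CH:5]=[CH2:3])=[C:8](\C)[CH:9]=[CH2:6].O=[S:1]=O`

Read from left to right, both reactions drawn here are of one class: each is a cheletropic loss of sulfur dioxide from a 2,7-dihydrothiepine 1,1-dioxide to a hexa-1,3,5-triene whose middle double bond is cis along the chain.

One group separates the two structures: the propyl member bears a propyl group on C2, and the ethoxycarbonyl member bears an ethoxycarbonyl group there, bonded through its carbonyl carbon. Each reactant is a seven-membered ring of one sulfur atom and six carbon atoms, and the sulfur carries two oxygen atoms. In both members the ring runs from S1 through C3, C5, C2, C8, C9 and C6 back to S1. C3 and C6 are the methylene carbons on either side of the sulfur, C5 and C2 are joined by one ring double bond, C8 and C9 by the other, and a methyl group stands on C8. The bond changes are the same in both members. C3-S1 and C6-S1 break, and S1 leaves with its two oxygen atoms as sulfur dioxide. C3-C5, C2-C8 and C9-C6 each rise to a double bond, and C5-C2 and C8-C9 each drop to a single bond. The varied group sits on C2, which is at neither end of a breaking bond: two bonds separate C2 from C3, and C2 is one end of C2-C8. Each member gives sulfur dioxide and an open-chain triene whose six chain carbons are C3, C5, C2, C8, C9 and C6. The propyl group or the ethoxycarbonyl group remains on C2 of the triene, and the methyl group remains on C8.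

Each structure is optimised at B3LYP-D3(BJ)/def2-SVP, and the harmonic frequencies are computed on it at the same level; all barriers here come from one level, B3LYP-D3(BJ)/def2-SVP, in the gas phase; for either member a barrier is the height above the reactant at its lowest located minimum; at 1.0 kcal/mol or less a gap counts as too close to call; to get the zero-point-corrected energy, the harmonic vibrations' zero-point energy is added to the electronic energy.

The propyl member's barrier stands at 24.1 kcal/mol and the ethoxycarbonyl member's at 22.6 kcal/mol in electronic energy: the ethoxycarbonyl member has the lower one, by 1.5 kcal/mol.

In the zero-point-corrected energy, the propyl member has a barrier of 21.1 kcal/mol and the ethoxycarbonyl member one of 19.8 kcal/mol; the ethoxycarbonyl member's is the lower by 1.3 kcal/mol.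

Between electronic energy and the zero-point-corrected energy the two barriers move by -3.0 kcal/mol (the propyl member) and -2.8 kcal/mol (the ethoxycarbonyl member); taken as the ethoxycarbonyl member's barrier less the propyl member's, the gap is -1.5 kcal/mol in electronic energy and -1.3 kcal/mol in the zero-point-corrected energy, a move of 0.2 kcal/mol.

Over 128 counted pairs, made of 92 reactions of this class, barriers move by 2.8 kcal/mol in the median, gaps by 0.1 kcal/mol, each taken without its sign; in eight of ten pairs the gap moves by 0.2 kcal/mol at most; of the 67 pairs whose gap is called in electronic energy, the order is kept in the zero-point-corrected energy by 62, turned round by none and too close to call for 5; this pair is one of those counted.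

When a further pair of the class is taken up, take the gap in electronic energy as the estimate of the gap in the zero-point-corrected energy, usually to within 0.2 kcal/mol; a barrier by itself moves by 2.8 kcal/mol in the median, at least twice as far as a gap (0.1 kcal/mol); how true the harmonic treatment is lies outside these numbers.

For this pair the gap's move is 0.2 kcal/mol: within the 0.2 kcal/mol of eight in ten; and the order stands: the lower barrier is the ethoxycarbonyl member's in electronic energy and in the zero-point-corrected energy.

How often such an estimate holds was counted on some computed cases of the class; for further cases it may hold less often.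

Outside that comparison, on the same geometries, the more reliable ωB97M-V/def2-TZVP gives electronic barriers of 40.8 kcal/mol for the propyl member and 39.8 kcal/mol for the ethoxycarbonyl member.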